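Which groups sit on the reacting atoms of `CC/[N:7]=[N+:2](\C)[N-:4]C(C)=O.[CH:3]#[CH:9]>>CC[N:7]1[N:2](C)[N:4](C(C)=O)[CH:9]=[CH:3]1`? The left side holds two molecules, `CC/[N:7]=[N+:2](\C)[N-:4]C(C)=O` and `[CH:3]#[CH:9]`. The azimine is built on a chain of three nitrogen atoms in the sequence N7, N2, N4. N7 carries an ethyl group, N2 carries a methyl group, and N4 carries an acetyl group, bound through its carbonyl carbon. In the alkyne, C3 and C9 each carry one hydrogen atom and nothing else.

As drawn, from left to right, this step is a 1,3-dipolar cycloaddition of an azimine to an alkyne.

How is the nitrogen chain drawn? N7-N2 is a double bond, and a single bond joins N2 to N4. N2 bears a formal positive charge and N4 bears a formal negative charge. The molecule as a whole is neutral. The alkyne bears no charge, and C3-C9 is drawn as a triple bond.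

Which atoms become joined? N7 and N4 are the two ends of the chain, and C3 and C9 are the two ends of the alkyne. N7-C3 forms, and N4-C9 forms. These are the two new bonds of the step, and the drawing shows no bond breaking.

What becomes of the multiple bonds already present? N7-N2 drops to a single bond. C3-C9 is drawn as a double bond on the right side.

What is new in the product? The right side, `CC[N:7]1[CH:3]=[CH:9][N:4](C(C)=O)[N:2]1C`, holds a five-membered ring of three nitrogen atoms and two carbon atoms, and it bears no formal charge. Each of N7, N2 and N4 now has three single bonds, with its ethyl, methyl or acetyl group still in place. C3 and C9 keep their hydrogen atoms.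

B3LYP-D3(BJ)/def2-SVP for energies, geometries and harmonic frequencies alike, ideal gases at 298.15 K and 1 atm each; in this class two molecules meet at the saddle point, and barriers count from the separated molecules. A Gibbs free energy of activation adds to the electronic barrier the changes in zero-point energy, thermal enthalpy and, times minus the temperature, entropy. 8.3 kcal/mol in electronic energy, 20.9 kcal/mol in free energy: a correction of +12.6 kcal/mol. The entropy term alone comes to +12.3 kcal/mol: at the saddle point two molecules move as one unit, and free motion has turned into vibration. 338 reactions counted for the class: a median correction of +13.7 kcal/mol, four in five between +12.1 kcal/mol and +14.7 kcal/mol; here it lies inside that range. For a further reaction of the class: its electronic barrier plus 13.7 kcal/mol, margin 1.6 kcal/mol: enough in at least four of five counted reactions. This reaction's own sum, 22.0 kcal/mol, misses the computed 20.9 kcal/mol by 1.1 kcal/mol: inside the margin.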